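`CC[C:2](C)=[N+:8]=[N-:6].C[C:7]#[C:3]Br`

The bonds that change in this case lie in a ring of five atoms: C2, N8 and N6 from the diazo compound `CC[C:2](C)=[N+:8]=[N-:6]`, and C7 and C3 from the bromoalkyne `C[C:7]#[C:3]Br`. In the first partner, C2 carries an ethyl and a methyl group and is drawn with a double bond to N8, which bears the formal positive charge; N6, at the end of the chain, bears the formal negative charge. In the second partner, C3 carries the bromine atom and C7 a methyl group, and a triple bond is drawn between them. The product `CC[C@@:2]1(C)[N:8]=[N:6][C:7](C)=[C:3]1Br` is a ring of five members. To reach it, C2-C3 forms and N6-C7 forms. As drawn, C2-N8 drops to a single bond, and the triple bond C3-C7 is left as a double bond inside the new ring. C2 ends with four different neighbours, the ethyl group, the methyl group, N8 and C3, and is therefore a stereocentre in the product.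

The drawn structures leave several things open. How many stages does the path have? Where on it does the transition state lie, and how high? How long are the two new bonds near the top of the climb, and how long are they on the product side?

Two conventions are needed for what comes next. Throughout, bond orders are Wiberg bond orders in the IAO basis and charges are IAO charges. Further, energies are given in electronic energy at B3LYP-D3(BJ)/def2-SVP in the gas phase, unless something else is named, and a barrier is counted from the complex of the two partners.

On the number of stages, the calculation finds that the path has a single stage. The reactant side of the path is the place to look at the two gaps across which the partners face each other, one between carbon atoms and one between nitrogen and carbon. Here, 25% into the stretch of the path in which the bonds change, the electronic energy at B3LYP-D3(BJ)/def2-SVP in the gas phase stands at 12.8 kcal/mol above the complex of the two partners; C2-C3 is 2.38 Å long (bond order 0.21), N6-C7 is 2.44 Å long (0.17).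

The next matter is the position of the saddle point itself. In the calculation, the transition state lies at 28% of the stretch of the path in which the bonds change, and judged by how far the bond changes have come, the transition state is early. The height of the saddle point comes out as a 12.9 kcal/mol barrier in electronic energy above the complex of the two partners at B3LYP-D3(BJ)/def2-SVP in the gas phase. A single-point energy on the same geometry gives a 14.7 kcal/mol barrier in electronic energy above the complex of the two partners at ωB97M-V/def2-TZVP//B3LYP-D3(BJ)/def2-SVP in the gas phase.

How far along the path does each new bond reach the midpoint of its change? For the carbon-carbon contact, C2-C3 is half changed at 45% of the stretch of the path in which the bonds change; for the nitrogen-carbon contact, N6-C7 is half changed at 58% of that stretch.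

What remains is the product side, where the same two distances and the energy are the quantities to read: 74% into the stretch of the path in which the bonds change, the electronic energy at B3LYP-D3(BJ)/def2-SVP in the gas phase stands at 20.8 kcal/mol below the complex of the two partners; C2-C3 is 1.71 Å long (bond order 0.86), N6-C7 is 1.90 Å long (0.70).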